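`CC(=O)[N:8]1[CH:4]=[C:7](C#N)[CH2:9]1`

An acetyl group sits on N8 of the four-membered ring, a cyano group sits on C7, and C9 is a methylene carbon bonded to both N8 and C7. C4 bears one hydrogen and is joined to C7 by the ring double bond. The reaction as drawn is `CC(=O)[N:8]1[CH:4]=[C:7](C#N)[CH2:9]1>>CC(=O)/[N:8]=[CH:4]/[C:7](C#N)=[CH2:9]`. The step drawn here, read from left to right, is a ring opening of N-acyl-2-azetines to N-acyl-1-azadienes. One bond breaks, N8-C9. In the drawn structures N8-C4 rises to a double bond, C7-C9 rises to a double bond, and C4-C7 drops to a single bond. The acetyl group stays on N8 and the cyano group stays on C7.

From these structures the forecaster reasoned that the acyl group would draw the nitrogen lone pair into the carbonyl. It thought the breaking bond would then behave much like a carbon-carbon bond in a cyclobutene. The forecaster reasoned from the parent cyclobutene as its reference for the barrier. From that reference the barrier should come down for the weaker carbon-nitrogen bond and for the conjugating cyano group. The forecaster expected the transition state near the middle of the path because stretching and rotation should come before the new conjugation pays off. A single motion of stretching and torsion should carry the step through in one stage with no intermediate.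

The level is B3LYP-D3(BJ)/def2-SVP in the gas phase and the energies are given in electronic energy, unless something else is named; a barrier is counted from the minimum at the reactant end of the path. The bond orders are of Wiberg's kind, in the IAO basis. The bond to watch is N8-C9. On the climb, 3% into the stretch of the path in which the bonds change, the electronic energy at B3LYP-D3(BJ)/def2-SVP in the gas phase stands at 13.1 kcal/mol above the minimum at the reactant end of the path; N8-C9 is 1.62 Å long (bond order 0.91).

Where does the transition state lie? The transition state lies at 56% of the stretch of the path in which the bonds change. On the position of this saddle point, the blind forecast that the transition state would be central holds: judged by how far the bond change has come at the transition state, 48% (under 40% early, over 60% late), the transition state is central; the per cent of the stretch says where it lies on the way, which is another measure.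

How high is the barrier? The calculation gives a barrier in electronic energy above the minimum at the reactant end of the path at ωB97M-V/def2-TZVP//B3LYP-D3(BJ)/def2-SVP in the gas phase that comes to 37.3 kcal/mol. Next comes a barrier in electronic energy above the minimum at the reactant end of the path at B3LYP-D3(BJ)/def2-SVP in the gas phase that comes to 36.9 kcal/mol. The blind forecast of 28.0 kcal/mol for the barrier in electronic energy above the minimum at the reactant end of the path at B3LYP-D3(BJ)/def2-SVP in the gas phase came out 8.9 kcal/mol too low. The blind forecast that the path would run in one stage holds: the path has a single stage.

Past the saddle point, the bond to look at remains N8-C9. There, 99% into the stretch of the path in which the bonds change, the electronic energy at B3LYP-D3(BJ)/def2-SVP in the gas phase stands at 20.1 kcal/mol above the minimum at the reactant end of the path; N8-C9 is 2.37 Å long (bond order 0.13). At 99% of that stretch the path is not yet at its end: the energy there lies 24.9 kcal/mol above the minimum at the product end of the path. The calculation gives a reaction energy of -4.8 kcal/mol in electronic energy between the minima at the two ends of the path at B3LYP-D3(BJ)/def2-SVP in the gas phase.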